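A para-nitrophenyl group and a furan ring are the groups that sit on the reacting carbons in `O=[N+]([O-])c1ccc([C:4]#[N+:6][CH2-:1])cc1.c1coc([C:8]#[CH:2])c1>>O=[N+]([O-])c1ccc([C:4]2=[N:6][CH2:1][CH:2]=[C:8]2c2ccco2)cc1`. The step drawn here, read from left to right, is a 1,3-dipolar cycloaddition of a nitrile ylide to an alkyne. The nitrile ylide `[CH2-:1][N+:6]#[C:4]c1ccc([N+](=O)[O-])cc1` carries a chain of three reacting atoms, C4, N6 and C1. C4 is joined by a triple bond to N6, which bears the formal positive charge, and N6 is bonded to C1, a methylene end with two hydrogens and the formal negative charge. C4 also bears the benzene ring, and the nitro group stands para to C4 on that ring. The alkyne `[CH:2]#[C:8]c1ccco1` is terminal: C2 bears one hydrogen, and C8 bears the furan ring, attached through the ring carbon next to the ring oxygen. The nitro group and the furan ring stay unchanged as drawn. The two ends of the chain, C4 and C1, are the atoms that meet the alkyne. C4-C8 forms, joining the two carbons that carry the ring substituents. C1-C2 forms, joining the methylene end to the carbon with the hydrogen. C8-C2 drops to a double bond. The product `O=[N+]([O-])c1ccc([C:4]2=[N:6][CH2:1][CH:2]=[C:8]2c2ccco2)cc1` holds one new five-membered ring, with nitrogen as its only heteroatom, and carries no formal charge on N6 or C1. In that ring, C4 bears the nitrophenyl group and a double bond to N6, C1 is a methylene between N6 and C2, C2 keeps its hydrogen, and C8 keeps the furan ring.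

Counted from the separated molecules: electronic energies, gas phase, geometries from B3LYP-D3(BJ)/def2-SVP throughout. +2.0 kcal/mol: by so much this step's barrier moves from B3LYP-D3(BJ)/def2-SVP, 2.1 kcal/mol, to B3LYP-D3(BJ)/def2-TZVP, 4.1 kcal/mol. Its class, 50 steps computed alike, has a median of +1.6 kcal/mol for that change, with eight of ten from +1.3 kcal/mol to +2.2 kcal/mol: this step lies inside that span. Add the class's median to a barrier at B3LYP-D3(BJ)/def2-SVP: in eight of ten or more of these steps the sum lay within 0.6 kcal/mol of the barrier at B3LYP-D3(BJ)/def2-TZVP; on a next step of the class allow for as much. For this step the sum is 3.7 kcal/mol and the barrier at B3LYP-D3(BJ)/def2-TZVP 4.1 kcal/mol: 0.4 kcal/mol apart, within the allowance; without the median added the miss is 2.0 kcal/mol; this step is itself among the 50 steps counted.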